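Trifluoromethyl member: `C[c:5]1oc(=O)[cH:2][cH:9][cH:6]1.FC(F)(F)[C:4]#[CH:3]>>C[C@:5]12OC(=O)[C@H:2]([CH:9]=[CH:6]1)[C:4](C(F)(F)F)=[CH:3]2`

Methylthio member: `C[c:5]1oc(=O)[cH:2][cH:9][cH:6]1.CS[C:4]#[CH:3]>>CS[C:4]1=[CH:3][C@:5]2(C)OC(=O)[C@H:2]1[CH:9]=[CH:6]2`

One class holds both reactions shown: taken from left to right as drawn, either one is a Diels-Alder reaction of a 2-pyrone with an alkyne.

The trifluoromethyl member and the methylthio member differ in a single group, the one on C4: a trifluoromethyl group in the one, a methylthio group in the other. On each left-hand side stand two separate molecules, the same methyl pyrone and a terminal alkyne, whose C4 carries that group and whose C3 carries a hydrogen. On each right-hand side stands a single bridged bicyclic molecule. In both members the right-hand side has two bonds that the left-hand side lacks: C2-C4 and C5-C3, which join the alkyne carbons to two ring carbons of the pyrone, C2 bearing a hydrogen and C5 the methyl group. No pair of atoms bonded on the left-hand side has come apart on the right-hand side. C4-C3, a triple bond on the left-hand side, is a double bond on the right-hand side. C2-C9 and C6-C5 drop to single bonds, and C9-C6 rises to a double bond. The ring oxygen and the carbonyl carbon form a bridge between C2 and C5 on the right-hand side. The changed group is bonded directly to C4 on both sides, an atom whose bonds change: on the left-hand side a carbon of the triple bond, on the right-hand side a carbon of the double bond, bonded to C2 as well.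

Reactants and products keep their gas-phase structures, and the solvent model is applied to these in a single-point calculation; the level B3LYP-D3(BJ)/def2-SVP and electronic energy are common to the four reaction energies; right-hand side less left-hand side, taken between the separate, relaxed molecules of the two sides: that is either member's reaction energy; lower means more negative or less positive, and a lower member is named only where the two differ by more than 1.0 kcal/mol. In the gas phase the trifluoromethyl member shows a reaction energy of -42.1 kcal/mol, the methylthio member one of -38.2 kcal/mol; the difference comes to 3.9 kcal/mol, and the lower value belongs to the trifluoromethyl member. The trifluoromethyl member's reaction energy in a conductor-like polarizable continuum model of toluene amounts to -41.3 kcal/mol, the methylthio member's to -37.2 kcal/mol, so that the trifluoromethyl member lies 4.1 kcal/mol lower. The methylthio member's reaction energy less the trifluoromethyl member's equals the energy of an exchange on paper, in which the methylthio member's reaction runs forwards and the trifluoromethyl member's backwards. On going from the gas phase to the conductor-like model of toluene the reaction energy of the trifluoromethyl member shifts by +0.8 kcal/mol, the one of the methylthio member by +1.0 kcal/mol; with its sign, the difference is +3.9 kcal/mol before and +4.1 kcal/mol after the change, 0.2 kcal/mol apart. In this class, where 533 pairs of 315 reactions are counted, the median shift of a reaction energy is 1.1 kcal/mol in size, the median change of a difference 0.3 kcal/mol; eight in ten differences change by 0.5 kcal/mol or less; 414 pairs can be ranked in the gas phase, and in the conductor-like model of toluene the ranking is unchanged in 395, reversed in none and lost, as too close, in 19; this pair was itself counted. For one more pair from the class, the difference in the gas phase serves as the estimate in the conductor-like model of toluene, to within 0.5 kcal/mol eight times out of ten; the ranking is kept in 395 of 414 ranked pairs; the 0.3 kcal/mol of a difference compares with 1.1 kcal/mol for a reaction energy on its own: at least double; the 0.5 kcal/mol reflects how the differences scatter, not how accurate the continuum model is. This pair's own difference changes by 0.2 kcal/mol between the two settings, within the rule's 0.5 kcal/mol; the trifluoromethyl member stays the lower member, in the gas phase and in the conductor-like model of toluene.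

How often such an estimate holds was counted on some computed cases of the class; for further cases it may hold less often.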